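Take the reaction as drawn, `CC[C:6]#[N+:8][CH2-:2].Fc1cc(F)cc([C:1]#[N:4])c1>>CC[C:6]1=[N:8][CH2:2][N:4]=[C:1]1c1cc(F)cc(F)c1`, and begin with what sits on the atoms that react. What does the left-hand molecule carry? C6 bears an ethyl group, and a triple bond ties it to N8. N8 has the formal positive charge and carries no group of its own, just its links to C6 and C2. C2 is a methylene end with the formal negative charge, two hydrogens on it and N8 as its one neighbour among the heavy atoms. Now the right-hand molecule. Here you see a cyano group: C1 is triple-bonded to N4, and N4 is a bare end with no substituent at all. And what is on C1? A phenyl ring, and two fluorine atoms stand on that ring, each meta to the ring carbon joined to C1. The two ortho positions carry hydrogen. So you have an ethyl group on the reacting carbon of one partner, a fluorinated ring on the reacting carbon of the other, and a methylene end and a bare nitrogen as the remaining two reacting atoms. The step drawn here, read from left to right, is a 1,3-dipolar cycloaddition of a nitrile ylide to a nitrile.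

What has to happen between the two molecules? Two new bonds form. C6-C1 forms, joining the carbon that bears the ethyl group to the carbon that bears the fluorinated ring. C2-N4 forms, joining the methylene end to the nitrile nitrogen. What does the product ring consist of? Walk round it: C6, N8, C2, N4, C1 and back to C6, five atoms in all. C1-N4 drops to a double bond, and that double bond lies in the ring. C2-N8 is drawn as a single bond on both sides of the arrow. Between C6 and N8 the product has a double bond. The product is drawn with no formal charge on any atom. The ethyl group stays on C6, the fluorinated ring stays on C1, and the methylene carbon now stands between N8 and N4.

Counted from the complex of the two partners, the energies are electronic, at B3LYP-D3(BJ)/def2-SVP in the gas phase; how far a bond has come is measured by the share made of its change in Wiberg bond order from end to end of the path. 11.1 kcal/mol is the barrier, -56.3 kcal/mol the reaction energy. The saddle point has C6-C1 at 2.23 Å (bond order 0.27) and C2-N4 at 2.44 Å (bond order 0.21). 23%: so far, on the mean, the two forming bonds have come at the saddle point; over 32 steps of the class, computed alike, the median is 23%, and the middle eight tenths run from 18% to 24%: this step lies at that median. Of these steps the half with a reaction energy of -57.0 kcal/mol or under has its saddle points at a median of 22%, the other half at 24%: in this class the bonds have come less far at the saddle points of the more downhill steps; this step is of the less downhill half. Three classes computed alike, in the order of their median reaction energies, each with that median and with the median of how far the bonds have come at its saddle points: this step's own class, 32 steps: -57.0 kcal/mol, 23%; 470 steps of the kind a 1,3-dipolar cycloaddition of an azide to an alkene: -20.4 kcal/mol, 35%; 330 steps of the kind a four-electron ring opening of a 1-azetine: -6.0 kcal/mol, 47%. In this step's class the bonds have come within 5 points of the class's median in eight of ten or more of the steps: so much to allow for on a next step of the class; less far the more downhill that next step is.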